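`CC(C)=C(N)N[CH:9](C)[OH:1]`

Four groups sit on the carbon C9 in `CC(C)=C(N)N[CH:9](C)[OH:1]>>CC(C)=C(N)N[C:9](C)=[O:1].[H][H]`: a hydroxyl group made up of O1 and H1, the hydrogen H9, a methyl group and a secondary amine nitrogen. A class here gathers steps in which the same bonds change; in this step a hydrogen-hydrogen bond forms, a carbon-hydrogen bond breaks, a hydrogen-oxygen bond breaks and a carbon-oxygen single bond becomes a double bond; its fellow members are steps that start from one molecule, from two public data sets, recomputed here. In the steps of one class the same bonds change and the same ones share an atom; the members have at most 9 non-hydrogen atoms. With oxygen and nitrogen on one carbon, the reactant `CC(C)=C(N)N[CH:9](C)[OH:1]` is a hemiaminal. The nitrogen on C9 bears one hydrogen and is joined to a carbon that carries a primary amino group and stands in a double bond to a second carbon with two methyl groups. O1 and C9 are directly bonded, so the two departing hydrogens stand on neighbouring atoms. C9-H9 breaks and O1-H1 breaks. H1-H9 forms, a new bond between two hydrogens that began on different atoms, and these two atoms leave as the molecule `[H][H]`. C9-O1 rises to a double bond. At the saddle point the reacting atoms H1, H9, C9 and O1 form a ring of four atoms. The organic product `C[C:9](=[O:1])NC(N)=C(C)C` is an amide: C9 now bears a carbonyl oxygen, and O1 bears no hydrogen. Electronic energies in the gas phase, barriers from the minimum at the reactant end of the path; both levels on geometries from B3LYP-D3(BJ)/def2-SVP. The barrier of this step: 72.8 kcal/mol at M06-2X/def2-TZVP; 70.1 kcal/mol at ωB97M-V/def2-TZVP; the move, -2.7 kcal/mol. The 106 steps of its class computed alike show -1.8 kcal/mol in the median for that change, eight of ten between -2.7 kcal/mol and -1.4 kcal/mol: this step lies at the lower edge of that span. For a next step computed alike expect the barrier at ωB97M-V/def2-TZVP within 0.9 kcal/mol of its barrier at M06-2X/def2-TZVP plus the class's median: of the steps counted, eight of ten or more bear that out. Taken as it is, this step's barrier at M06-2X/def2-TZVP misses the one at ωB97M-V/def2-TZVP by 2.7 kcal/mol; once the median is added the distance is 0.9 kcal/mol (the sum: 71.0 kcal/mol): within the allowance. The 106 steps counted include this step.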